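`C/[CH:3]=[CH:1]/[CH2:7][O:4]/[CH:2]=[CH:9]\C(=O)C(F)(F)F`

Six atoms carry every change in this step, and at the transition state they form a ring of six atoms in a chair shape: C3, C1, C7, O4, C2 and C9. In the reactant `C/[CH:3]=[CH:1]/[CH2:7][O:4]/[CH:2]=[CH:9]\C(=O)C(F)(F)F` they stand as an open chain. C3 and C1 share a double bond, C1 is joined to the methylene carbon C7, C7 hangs on the ether oxygen O4, O4 is bonded to C2, and C2 shares a double bond with C9. C3 bears a methyl group, and C9 bears the trifluoroacetyl group.

The product is `C[C@H:3]([CH:1]=[CH2:7])[C@@H:9](C(=O)C(F)(F)F)[CH:2]=[O:4]`. Reading one structure against the other gives the list of changes. C9-C3 forms, and this closes the chain at its two ends. O4-C7 breaks. C2-O4 rises to a double bond and becomes the aldehyde group. C7-C1 rises to a double bond and becomes the vinyl group. C9-C2 drops to a single bond, and C1-C3 drops to a single bond. C3 and C9 both end as stereocentres.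

Three things are open. Do the carbon-oxygen bond and the new carbon-carbon bond change together or one after the other? Where on the path does the transition state lie? How high is it?

Two conventions are needed for the walk along the path. On the energies: energies are given in electronic energy at B3LYP-D3(BJ)/def2-SVP in the gas phase, unless something else is named, and a barrier is counted from the minimum at the reactant end of the path. On the bonds: bond orders are Wiberg bond orders in the IAO basis.

Where do the ether bond and the two chain ends stand at a point on the way up? In the calculation, at 25% of the stretch of the path in which the bonds change the electronic energy at B3LYP-D3(BJ)/def2-SVP in the gas phase is 22.0 kcal/mol above the minimum at the reactant end of the path, with C9-C3 at 2.62 Å (bond order 0.11), O4-C7 at 1.85 Å (0.53).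

The next thing to look for is the top of the path. What stretch of the bond changes lies on either side of it? The computed path shows that the transition state comes at 43% of the stretch of the path in which the bonds change.

How high is that top? The climb comes out as a 24.8 kcal/mol barrier in electronic energy above the minimum at the reactant end of the path at B3LYP-D3(BJ)/def2-SVP in the gas phase. On the same geometries a second level yields a 31.4 kcal/mol barrier in electronic energy above the minimum at the reactant end of the path at ωB97M-V/def2-TZVP//B3LYP-D3(BJ)/def2-SVP in the gas phase.

Now the question of sequence can be put to the two bonds as drawn, the one that goes and the one that comes. As for their sequence, along the path O4-C7 changes before C9-C3.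

What remains is the product end, where the things to look at are the length of the new carbon-carbon bond and the distance between the oxygen and the methylene carbon it has let go. There, at 97% of the stretch of the path in which the bonds change the electronic energy at B3LYP-D3(BJ)/def2-SVP in the gas phase is 3.0 kcal/mol above the minimum at the reactant end of the path, with C9-C3 at 1.66 Å (bond order 0.86), O4-C7 at 2.56 Å (0.03).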